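On this drawing I look at the groups around the reacting atoms, and two stand out: a methyl ester on the ring of one partner and a trifluoromethyl group on the carbonyl carbon of the other: `COC(=O)[C:8]1=[CH:9]C[CH:7]=[CH:6]1.FC(F)(F)[CH:1]=[O:4]>>COC(=O)[C:8]1=[CH:6][C@H:7]2C[C@@H:9]1[C@@H:1](C(F)(F)F)[O:4]2`. The step drawn here, read from left to right, is a hetero-Diels-Alder reaction of a diene with a heterodienophile. The diene is `COC(=O)[C:8]1=[CH:9]C[CH:7]=[CH:6]1`, a cyclopentadiene ring carrying its ester group on C8. Its two double bonds, C9-C8 and C6-C7, are joined through the C8-C6 single bond, so C9 and C7 are the ends of the diene, and a methylene group links those ends within the ring. The ester group stands on an inner carbon of the diene, directly beside the end carbon C9. Each end carbon carries one hydrogen. The heterodienophile is `[O:4]=[CH:1]C(F)(F)F`, trifluoroacetaldehyde, with a double bond C1-O4; C1 bears the trifluoromethyl group and one hydrogen. The product side is the single bicyclic molecule `COC(=O)[C:8]1=[CH:6][C@H:7]2C[C@@H:9]1[C@@H:1](C(F)(F)F)[O:4]2`. Two bonds form: C9-C1 joins the ring carbon beside the ester-bearing carbon to the carbon with the trifluoromethyl group, and C7-O4 joins the other diene end to the oxygen. A ring of six atoms closes through C9, C1, O4, C7, C6 and C8, with the methylene group as a one-carbon bridge between C9 and C7. C1-O4 drops to a single bond, C9-C8 drops to a single bond, and C6-C7 drops to a single bond. C8-C6 rises to a double bond. In the product, C1, C7 and C9 are drawn as defined stereocentres. The geometries, the harmonic frequencies and the energies all come from one level, B3LYP-D3(BJ)/def2-SVP in the gas phase; for both reaction energies the reactant side's energy is taken off the product side's: a difference between the separate, relaxed molecules of the two sides; in this class two molecules become one; free energies are for ideal gases at 298.15 K, each species at 1 atm. For this step the calculation gives a reaction energy of -19.4 kcal/mol in electronic energy and of 0.1 kcal/mol in free energy: its correction is +19.5 kcal/mol. +15.7 kcal/mol is the entropy term by itself: two freely moving molecules have become one, which trades translation and rotation for vibration; the remaining +3.8 kcal/mol of the correction comes from zero-point energy and thermal enthalpy. Taking every class together, over 22,021 computed steps in which two molecules become one, none larger than 28 non-hydrogen atoms, the median correction is +18.1 kcal/mol, four in five from +16.1 kcal/mol to +19.7 kcal/mol; for a similar step of a class not counted here: add 18.1 kcal/mol to its electronic reaction energy; margin 2.0 kcal/mol. That count is mostly of cycloadditions, though, and a whole class of any kind can lie outside its margin, often at about 15 kcal/mol. Set apart as this class, 648 counted steps show a median correction of +18.7 kcal/mol, with +17.1 kcal/mol to +19.4 kcal/mol for four in five; this step's own correction lies over that range. To estimate the reaction energy in free energy of a further step of this class, add 18.7 kcal/mol to its electronic reaction energy and allow 1.6 kcal/mol (how far that range reaches from its median); neither margin says how accurate a reaction energy is at this level: each measures the spread of the correction. For this step the count of molecules alone leads to -1.3 kcal/mol, the calculation to 0.1 kcal/mol: a gap of 1.4 kcal/mol, inside the count's margin of 2.0 kcal/mol. The class's rule on this step: -19.4 kcal/mol plus 18.7 kcal/mol gives -0.7 kcal/mol, 0.8 kcal/mol from the computed 0.1 kcal/mol, inside the class's margin of 1.6 kcal/mol; of the two the class's rule lands nearer; a step beyond the end of the class's range that lies nearer the median can still lie inside the class's margin, which is that range's longer side.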